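Four bonds change in `[H]/N=[CH:1]\[C:6](=C)C.O[OH:2]>>C=[CH:6]C.[H]/N=[CH:1]\[O:2]O`. C6-H2 and C1-O2 are the two that form; O2-H2 and C6-C1 are the two that break. In words: the hydroperoxide gives its hydrogen H2 to C6 and its oxygen O2 to C1, and the carbon-carbon single bond between the imine carbon and the alkene carbon is given up.

What sits on the reacting atoms? In `[H]/N=[CH:1]\[C:6](=C)C`, C1 is the imine carbon, doubly bonded to nitrogen and carrying one hydrogen. C6 carries a methyl group and a double bond to a terminal methylene group. In `O[OH:2]`, O2 bears H2 and is bonded to the second oxygen, which keeps its own hydrogen. The products are `C=[CH:6]C` and `[H]/N=[CH:1]\[O:2]O`.

What shape does the exchange take? The four reacting atoms C1, O2, H2 and C6 form a ring of four atoms at the transition state.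

The RGD1 data set reports no path followed from this saddle point at a DFT level; it assigned the saddle point to this reaction with a trained classifier. The saddle point and the energies are the set's: electronic energies at B3LYP-D3/TZVP in the gas phase, each side as the set optimised it, each molecule on its own. Ours, at B3LYP-D3(BJ)/def2-SVP on the set's geometries, are the bond orders (Wiberg, IAO basis) and the IAO charges.

How long are the four bonds around that ring? The optimised saddle point has C6-H2 at 1.26 Å and C1-O2 at 1.99 Å and O2-H2 at 1.36 Å and C6-C1 at 2.03 Å at the transition state.

How far has each of the breaking bonds come? In bond order, O2-H2 has made 66% of its change in bond order, and C6-C1 has made 63% of its change in bond order. Set against each other, at the transition state, O2-H2 and C6-C1 are about equally far along.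

And the forming bonds? Here C6-H2 has made 53% of its change in bond order at the transition state, and C1-O2 has made 34% of its change in bond order. Of the two, at the transition state, C6-H2 is further along than C1-O2. Against the bond that C1 gives up, at the transition state, C6-C1 is further along than C1-O2.

Does the saddle point look like the reactants or like the products? Over the ring as a whole, on average the four forming and breaking bonds stand at 54% of their change in bond order at the transition state, and the transition state is central.

How high is the climb? The calculation gives a barrier of 73.7 kcal/mol above the separate reactants.

How do the two sides compare? Between them stands a -0.8 kcal/mol reaction energy.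

What does the back reaction cost? For propene and the peroxy imine the computed figure is a 74.5 kcal/mol reverse barrier above the separate products. A second calculation, at the more reliable ωB97M-V/def2-TZVP//B3LYP-D3(BJ)/def2-SVP and with each molecule at its lowest located minimum, gives this step a forward barrier of 80.8 kcal/mol.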